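Take the bonds that have to be made and broken, and read them off the reaction: `[H]/N=[C:9]1\[NH:7][CH:3]1/[CH:8]=N/[H]>>[H]/N=[CH:8]/[NH:7][CH:3]=[C:9]=N`. The bonds that change in this step: a carbon-nitrogen bond forms, a carbon-carbon bond breaks, a carbon-nitrogen bond breaks and a carbon-carbon single bond becomes a double bond; the members of its class, steps that start from one molecule, drawn from two public data sets and recomputed here, share this pattern. The class takes in which changing bonds share an atom and leaves out all else in a structure; in size the members go up to 10 non-hydrogen atoms.

Which labels carry those changes? N7-C8 is the new bond, C3-C8 and N7-C9 are the two that break, and C3-C9 rises to a double bond. What are you starting from? The reactant is a three-membered ring of C3, N7 and C9. N7 is the ring nitrogen and carries one hydrogen. C9 is a ring carbon with no hydrogen, and outside the ring it has a double bond to a nitrogen that carries one hydrogen. C3 is the other ring carbon: it carries one hydrogen and the side-chain carbon C8, and C8 has one hydrogen and a double bond to a nitrogen with its own hydrogen. And what do you end with? The product is an open chain. C8 now stands on N7, and C3, C9 and the terminal nitrogen are linked by two adjacent double bonds, with C3 bearing N7 and one hydrogen. At the saddle point the reacting atoms form a ring of four atoms.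

Geometries from B3LYP-D3(BJ)/def2-SVP; on them electronic energies in the gas phase, barriers from the minimum at the reactant end of the path. At B3LYP-D3(BJ)/def2-SVP this step's barrier is 70.4 kcal/mol, at ωB97M-V/def2-TZVP 68.8 kcal/mol: a move by -1.6 kcal/mol. Over 419 steps of the class, computed alike, that change has a median of +3.8 kcal/mol; its middle eight tenths run from +0.7 kcal/mol to +7.7 kcal/mol: this step lies under the lower end of that span. The class's median move, +3.8 kcal/mol, is smaller than the allowance, so it is the allowance that counts; the barrier at ωB97M-V/def2-TZVP of a next step computed alike is estimated by its barrier at B3LYP-D3(BJ)/def2-SVP with the class's median added, give or take 3.9 kcal/mol: eight of ten or more of the counted steps lay inside. If nothing is added, this step's barrier at B3LYP-D3(BJ)/def2-SVP is 1.6 kcal/mol off the one at ωB97M-V/def2-TZVP; the class's median added gives a sum of 74.2 kcal/mol, 5.4 kcal/mol away: outside the allowance; here the barrier at B3LYP-D3(BJ)/def2-SVP taken as it is lies nearer than the sum. This step is itself among the 419 steps counted.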